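In `CCC[CH2:4][CH2:1][S@:6](C)=[O:2]>>CCC[CH:4]=[CH2:1].C[S:6][OH:2]`, C1 is a methylene carbon bonded to the sulfur atom S6. Its neighbour C4 is also a methylene carbon: it carries a propyl chain, the hydrogen H4 and one other hydrogen. S6 carries a methyl group and the oxygen O2, drawn with a double bond, and the drawing marks a fixed configuration at this sulfur. The step drawn here, read from left to right, is a sulfoxide syn elimination.

What is the starting molecule as a whole? The reactant `CCC[CH2:4][CH2:1][S@:6](C)=[O:2]` is an open chain of five carbons, ending at C1, with the sulfur attached at that end and the methyl group on the far side of the sulfur. It holds no ring. The propyl chain and the methyl group on S6 appear on the product side just as they stand here.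

Which bonds are lost? Two bonds break in this step. H4-C4 breaks, which takes H4 off the carbon chain. C1-S6 breaks, which parts the sulfur from the chain. One molecule therefore gives two.

What is new in those two molecules? C4-C1 rises to a double bond, and this gives the alkene `[CH2:1]=[CH:4]CCC`, where C4 now bears the propyl chain and one hydrogen, and C1 bears two hydrogens. H4-O2 forms, and this gives `C[S:6][OH:2]`, where S6 bears the methyl group and O2, with the sulfur-oxygen link drawn as a single bond, and O2 bears the former H4.

Both barriers are electronic energies in the gas phase, counted from the reactant at its lowest located minimum, on geometries from B3LYP-D3(BJ)/def2-SVP. 34.9 kcal/mol at M06-2X/def2-TZVP, 36.1 kcal/mol at ωB97M-V/def2-TZVP: this step's barrier moves by +1.2 kcal/mol between the two. Its class, 60 steps computed alike, has a median of +1.6 kcal/mol for that change, with eight of ten from +1.2 kcal/mol to +1.8 kcal/mol: this step lies at the lower edge of that span. In eight of ten or more of these steps the class's median, added to the barrier at M06-2X/def2-TZVP, gave the barrier at ωB97M-V/def2-TZVP to within 0.4 kcal/mol: on a next step of the class computed alike allow for that much. On this step itself 34.9 kcal/mol with the median added gives 36.5 kcal/mol, 0.4 kcal/mol from the 36.1 kcal/mol at ωB97M-V/def2-TZVP: within that allowance; taken as it is, the barrier at M06-2X/def2-TZVP misses that at ωB97M-V/def2-TZVP by 1.2 kcal/mol; this step is one of the 60 steps counted.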